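Student: In `[H]/[N:6]=[CH:2]/OC[C:9](O)([OH:8])[C:4](=O)O>>O=[C:4](O)[CH:2](OC[C:9](O)=[O:8])[NH2:6]`, which bonds change, how far has each come at the saddle point, and how high is the barrier?

Tutor: Begin with the groups that the drawing puts around the reacting atoms. The reactant `[H]/[N:6]=[CH:2]/OC[C:9](O)([OH:8])[C:4](=O)O` has a carbon-nitrogen double bond at one side of the chain: N6 bears one hydrogen, and C2 bears one hydrogen and an ether oxygen. That oxygen is tied through a methylene group to C9. C9 bears two hydroxyl groups, one of them O8 with H8, and the carboxyl carbon C4. In the product `O=[C:4](O)[CH:2](OC[C:9](O)=[O:8])[NH2:6]` the carboxyl group sits on C2, N6 is an amino nitrogen, and C9 is itself a carboxyl carbon.

Set the two drawings side by side and four bonds differ. C2-C4 forms and N6-H8 forms. C4-C9 breaks and O8-H8 breaks. Beside these, C9-O8 rises to a double bond and C2-N6 drops to a single bond. The atoms H8, O8, C9, C4, C2 and N6 close a ring of six at the transition state.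

What would one expect from the structures alone? A forecaster who saw no number reasoned that the new carbon-oxygen double bond at C9 should repay part of the cost of the cleavage. It reasoned that handing the proton to nitrogen should keep charge from building up. Against this the forecaster argued that the migrating carbon should be a poor nucleophile. The forecaster thought that the ring would force an awkward geometry on the migrating carbon, so it expected a barrier above that of a plain proton shift and below that of a homolysis. For the proton it expected a place roughly equidistant from O8 and N6. The forecaster reasoned that carbonyl formation at C9 should push the proton off oxygen, so O8-H8 was expected to be somewhat further changed than N6-H8.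

Now the geometry. The calculation gives the saddle point lengths of 2.37 Å for C2-C4 and 1.05 Å for N6-H8 and 2.09 Å for C4-C9 and 1.63 Å for O8-H8 at the transition state. For the bond to nitrogen, the forecast of 1.24 Å for N6-H8 came out 0.19 Å too long. For the bond to oxygen, the forecast of 1.27 Å for O8-H8 came out 0.36 Å too short.

How far has each bond come? A word on the measure: the charges are IAO charges and the bond orders are of Wiberg's kind, in the IAO basis, at B3LYP-D3(BJ)/def2-SVP on the data set's geometries. For the two bonds to hydrogen, O8-H8 has made 81% of its change in bond order at the transition state, and N6-H8 has made 80% of its change in bond order. On which of the two is further along: the blind forecast that O8-H8 would be further along than N6-H8 at the transition state stays open: the calculation does not settle it. For the two carbon-carbon bonds, C4-C9 has made 56% of its change in bond order at the transition state, and C2-C4 has made 22% of its change in bond order. Comparing hydrogen with carbon, O8-H8 is further along than C4-C9 at the transition state, and at the transition state, C2-C4 is less advanced than N6-H8. The calculation also gives a synchronicity of 0.77 at the transition state. As for where the saddle point stands between the two sides, on average the four forming and breaking bonds stand at 60% of their change in bond order at the transition state, and this is a central transition state.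

Where does the charge sit in this ring? The calculation finds O8 with a charge of -0.52 e at the transition state, N6 with a charge of -0.40 e and H8 with a charge of 0.30 e.

Only now the energies, and their convention comes with them: energies are given in electronic energy at B3LYP-D3/TZVP in the gas phase, unless something else is named, and a barrier is counted from the reactant as the data set optimised it on its own. The energies are the RGD1 data set's own, at B3LYP-D3/TZVP; the set assigned the saddle point to this reaction with a trained classifier and reports no path followed from it at a DFT level; bond orders and charges are ours, at B3LYP-D3(BJ)/def2-SVP on the data set's geometries. The calculation gives a barrier of 42.9 kcal/mol in electronic energy at B3LYP-D3/TZVP in the gas phase (above the reactant as the data set optimised it on its own). Held against that number, the blind forecast of 38.0 kcal/mol for the barrier in electronic energy at B3LYP-D3/TZVP in the gas phase (above the reactant as the data set optimised it on its own) came out 4.9 kcal/mol too low. Between the two sides the calculation gives a reaction energy of -18.0 kcal/mol in electronic energy at B3LYP-D3/TZVP in the gas phase (between the molecules of the two sides, each as the data set optimised it on its own). For the way back it gives a reverse barrier of 60.9 kcal/mol in electronic energy at B3LYP-D3/TZVP in the gas phase (above the product as the data set optimised it on its own).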